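The reactant `[H]/[N:8]=[CH:6]/C(=C)O[C:1](=O)[CH3:5]` carries an imine at one end, with N8 bearing a hydrogen and double-bonded to C6. C6 is joined to a carbon that bears a methylene end and the ester oxygen. That oxygen sits on the carbonyl carbon C1, and C1 carries the methyl group C5. The product `C=C1O[C:1](=O)[NH:8][CH:6]1[CH3:5]` holds a ring of five atoms. In it N8 sits on C1, and the methyl group C5 sits on C6. Comparing the two structures, C1-N8 forms, C5-C1 breaks, C5-C6 forms, and C6-N8 drops to a single bond.

The forecaster reasoned that the imine nitrogen would attack the carbonyl carbon at low cost, and that the methyl migration would be the expensive part. It reasoned that an alkyl group would migrate poorly and would have to pass through a bridged geometry, bound weakly to both C1 and C6. The forecaster expected a high barrier, well above that of an ordinary ring closure. The breaking of C5-C1 was expected to run ahead of the formation of C5-C6. The transition state should come late, with the ring bond largely formed. The path should run in two recognizable stages through a single saddle, with ring closure and then methyl migration.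

For the energies that now enter, barriers are counted from the minimum at the reactant end of the path; unless something else is named they are given in electronic energy, in the gas phase, at B3LYP-D3(BJ)/def2-SVP. Charges are IAO charges and bond orders are Wiberg bond orders in the IAO basis.

The bond to watch on the climb is C1-N8: at 2% of the stretch of the path in which the bonds change the electronic energy at B3LYP-D3(BJ)/def2-SVP in the gas phase is 15.7 kcal/mol above the minimum at the reactant end of the path, with C5-C6 at 2.87 Å (bond order 0.00), C1-N8 at 2.10 Å (0.18), C5-C1 at 1.53 Å (0.97).

Where does the transition state lie? The transition state comes at 53% of the stretch of the path in which the bonds change. The blind forecast that the transition state would be late does not hold: judged by how far the bond changes have come at the transition state, 50% on average (under 40% early, over 60% late), the transition state is central; the per cent of the stretch says where it lies on the way, which is another measure. At the transition state, C5-C6 is less advanced than C1-N8.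

How high is this saddle point? With the larger basis the calculation gives a barrier in electronic energy above the minimum at the reactant end of the path at ωB97M-V/def2-TZVP//B3LYP-D3(BJ)/def2-SVP in the gas phase that comes to 83.0 kcal/mol. Beside it stands a barrier in electronic energy above the minimum at the reactant end of the path at B3LYP-D3(BJ)/def2-SVP in the gas phase that comes to 79.7 kcal/mol. The blind forecast of 50.0 kcal/mol for the barrier in electronic energy above the minimum at the reactant end of the path at B3LYP-D3(BJ)/def2-SVP in the gas phase lies 29.7 kcal/mol under the calculated value.

How do the bonds change along the path? The blind forecast that the path would run in two stages does not hold: along the path the bonds change in one stage. C1-N8 reaches half of its change at 38% of the stretch of the path in which the bonds change; C5-C1 reaches half of its change at 51% of that stretch; C5-C6 reaches half of its change at 61% of that stretch. As for the sequence, the blind forecast that C5-C1 would change before C5-C6 along the path has the numbers leaning its way: they put C5-C1 ahead, though not by enough on every measure for a firm call.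

The bonds to read next are C5-C1 and C5-C6, at the carbon of the methyl group: at 76% of the stretch of the path in which the bonds change the electronic energy at B3LYP-D3(BJ)/def2-SVP in the gas phase is 46.3 kcal/mol above the minimum at the reactant end of the path, with C5-C6 at 2.26 Å (bond order 0.75), C1-N8 at 1.42 Å (1.03), C5-C1 at 2.46 Å (0.02). The point at 76% of that stretch is not the path's end: its energy stands 73.7 kcal/mol above the minimum at the product end of the path. The step has a -27.4 kcal/mol reaction energy in electronic energy between the minima at the two ends of the path at B3LYP-D3(BJ)/def2-SVP in the gas phase.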